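In `C1CC1[N+:4](=[CH2:5])[O-:6].[CH:1]#[CH:7]>>C1CC1[N:4]1[CH2:5][CH:1]=[CH:7][O:6]1` a cyclopropyl group sits on N4, which carries the formal positive charge. N4 also bears O6, with the formal negative charge, and is joined by a double bond to C5, a methylene end. The partner `[CH:1]#[CH:7]` has one hydrogen on each of C1 and C7 and no other group, and those two carbons are linked by a triple bond. The cyclopropyl group stands next to the reacting atoms and takes part in no drawn bond change. As drawn, from left to right, this step is a 1,3-dipolar cycloaddition of a nitrone to an alkyne.

Two bonds form: C5-C1 and O6-C7. C5-N4 drops to a single bond. C1-C7 is drawn triple on the left and double on the right. At the transition state the reacting atoms form a ring of five atoms.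

How high is the saddle point of this step? From which starting point is that height counted? How far does the number move when the same geometries meet another level of theory, and how far when the medium changes? Each number below belongs to one and the same saddle point.

A convention comes first: energies are given in electronic energy at ωB97M-V/def2-TZVP//B3LYP-D3(BJ)/def2-SVP in the gas phase and a barrier is counted from the separated molecules, unless something else is named. For the saddle point of this step the calculation arrives at a barrier that comes to 13.8 kcal/mol above the separated molecules, in electronic energy at ωB97M-V/def2-TZVP//B3LYP-D3(BJ)/def2-SVP in the gas phase.

The separated molecules are one starting point. A second is the complex that the two partners form. The same saddle point carries a barrier that comes to 19.0 kcal/mol above the complex of the two partners, in electronic energy at ωB97M-V/def2-TZVP//B3LYP-D3(BJ)/def2-SVP in the gas phase. For the distance between the two zeros, counted from the complex of the two partners the barrier in electronic energy at B3LYP-D3(BJ)/def2-SVP in the gas phase is 7.1 kcal/mol higher than counted from the separated molecules. Keep basis-set superposition in mind: with a double-zeta basis, partners that sit close use each other's basis functions, so the complex and the saddle point both come out a few kcal/mol too low relative to the separated molecules.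

The second question concerns the energy method, with the geometries held fixed. The barrier in electronic energy above the separated molecules in the gas phase, always with the saddle point and the minima on both sides as optimised at B3LYP-D3(BJ)/def2-SVP, comes to 9.2 kcal/mol at B3LYP-D3(BJ)/def2-SVP, 13.1 kcal/mol at B3LYP/6-31G(d), 13.6 kcal/mol at M06-2X/6-311+G(d,p) and 13.8 kcal/mol at ωB97M-V/def2-TZVP. Read singly against the level of the geometries, set against B3LYP-D3(BJ)/def2-SVP, B3LYP/6-31G(d)//B3LYP-D3(BJ)/def2-SVP raises the barrier, counted from the separated molecules, by 3.9 kcal/mol; both barriers are in electronic energy in the gas phase. In the same comparison, set against B3LYP-D3(BJ)/def2-SVP, M06-2X/6-311+G(d,p)//B3LYP-D3(BJ)/def2-SVP raises the barrier, counted from the separated molecules, by 4.4 kcal/mol; both barriers are in electronic energy in the gas phase.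

The medium is the last setting, with four continuum treatments in turn. To begin, at B3LYP-D3(BJ)/def2-SVP, in electronic energy, a conductor-like polarizable continuum model of acetonitrile in place of the gas phase raises the barrier, counted from the separated molecules, by 3.0 kcal/mol. Next, at B3LYP-D3(BJ)/def2-SVP, in electronic energy, the SMD (solvation model based on density) continuum model of acetonitrile in place of the gas phase raises the barrier, counted from the separated molecules, by 1.6 kcal/mol. With the second solvent, at B3LYP-D3(BJ)/def2-SVP, in electronic energy, a conductor-like polarizable continuum model of toluene in place of the gas phase raises the barrier, counted from the separated molecules, by 1.6 kcal/mol. Finally, at B3LYP-D3(BJ)/def2-SVP, in electronic energy, the SMD (solvation model based on density) continuum model of toluene in place of the gas phase moves the barrier, counted from the separated molecules, by 0.7 kcal/mol: the two values count as about the same.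

Where does the step lead? The step has a reaction energy of -42.9 kcal/mol between the minima at the two ends of the path, in electronic energy at ωB97M-V/def2-TZVP//B3LYP-D3(BJ)/def2-SVP in the gas phase. The same path shows a reaction energy of -40.9 kcal/mol between the minima at the two ends of the path, in electronic energy at B3LYP-D3(BJ)/def2-SVP in the gas phase.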